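`C[CH3:2].[H]/N=[CH:3]\[N:8](N)N`

C2 of ethane bears a methyl group, and C3 of its partner bears an imine nitrogen and N8, which carries two amino groups: `C[CH3:2].[H]/N=[CH:3]\[N:8](N)N>>[H]/N=[CH:3]\[CH2:2]C.N[NH:8]N`. The class of this step gathers steps that start from two molecules, drawn from a public data set and recomputed at one level, in each of which, as here, a carbon-carbon bond forms, a hydrogen-nitrogen bond forms, a carbon-hydrogen bond breaks and a carbon-nitrogen bond breaks. The sorting looks at the changing bonds and at which of them share an atom, at nothing beyond in the molecules; the members hold up to 10 non-hydrogen atoms.

What does each molecule bring? One partner is ethane, two methyl carbons joined by a single bond; C2 is one of these carbons, and H2 is one of its three hydrogens. The other partner is an imine. Its carbon C3 bears one hydrogen, a doubly bonded nitrogen with a hydrogen of its own, and N8. N8 has three single bonds, one to C3 and one to each amino group, and it bears no hydrogen.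

Which bonds change? Two bonds break and two form. On the ethane side, C2-H2 breaks, and H2-N8 forms. On the imine side, N8-C3 breaks, and C2-C3 forms.

What shape do the reacting atoms take at the saddle point? There, C2, C3, N8 and H2 form a ring of four atoms.

What is new in the products? C3 now bears an ethyl group, attached through C2. N8 now bears the former H2 between its two amino groups, in a chain of three nitrogens.

Both barriers count from the separated molecules, at B3LYP-D3(BJ)/def2-SVP in the gas phase, with geometries and harmonic frequencies of that level; in this class two molecules meet at the saddle point. Vibrations keep half a quantum each even at absolute zero: the zero-point energy; its change on the way to the saddle point goes into the barrier. The electronic barrier of this step, 82.0 kcal/mol, becomes 80.1 kcal/mol with zero-point energy: the correction amounts to -1.9 kcal/mol. In the 130 steps counted for this class the median correction is -1.6 kcal/mol, four in five from -2.6 kcal/mol to -0.4 kcal/mol; this step's correction lies inside that range. With 1.6 kcal/mol taken off, the electronic barrier met the barrier with zero-point energy within 1.2 kcal/mol in at least four of five counted steps; the same serves for a further step of the class. Here: 80.4 kcal/mol with the median correction, 80.1 kcal/mol by the calculation: 0.3 kcal/mol apart, inside the margin.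

How often such an estimate holds was counted on some computed cases of the class; for further cases it may hold less often.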